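The forecaster thought of a shuttle the moment it saw the structures. Here is what it saw: `Cc1cccc(C)c1C(=O)N[C@H](c1ccccc1)[C@]12CC[C@H](CC1)C[N@@H+:9]2[C@@:7](Oc1ccccc1)(OC(C)(C)C)[O-:6].[nH:11]1[c:4](=[O:1])cccc1>>c1cccc([C@H]([C@]23CC[C@H](CC2)C[N:9]3[C@:7](OC(C)(C)C)(Oc2ccccc2)[OH:6])NC(c2c(C)cccc2C)=O)c1.c1c[c:4]([OH:1])[n:11]cc1`

Read the left side with me. C7 carries four groups: O6 with its formal negative charge, a phenoxy group, a tert-butoxy group and N9. N9 belongs to a bicyclic ring system and bears H9 and a formal positive charge. The second reactant, the pyridone, has H11 on its ring nitrogen N11, and O1 on C4, the ring carbon next to N11. Now the right side: the former H11 sits on O6, the former H9 sits on O1, and N9 and N11 carry no proton. What changes, then? Two bonds form, O6-H11 and H9-O1, and two break, N9-H9 and N11-H11.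

In kind, the step is a proton relay through 2-pyridone which converts a zwitterionic tetrahedral adduct into the neutral one.

Now walk through the forecaster's reasoning, and keep the numbers out of your head for a moment. The forecaster pictured the pyridone working at both ends at once. What about the height of the barrier? The forecaster argued that a full positive and a full negative charge on nearby centres would be poorly stabilised in the gas phase. It reasoned that removing that charge separation should be strongly downhill. It judged that the partners would be tightly bound and that the heavy atoms would need little reorganisation. The forecaster reasoned that both points should press the barrier down.

And the bond lengths? The forecaster reasoned that O6 was the strongest base present and that the pyridone's nitrogen-hydrogen bond was fairly acidic, so H11 should move first. It expected N11-H11 to be clearly stretched at the saddle point, with H11 roughly shared with O6. It thought that O1 would become strongly basic only once N11 had lost its proton. H9 should therefore remain mainly on N9, and H9-O1 should be long at the transition state.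

Turn now to the calculation. The coordinates and energies were computed with a neural network potential named OrbMol v2. The scale is gas-phase electronic energy, from the minimum at the start of the path; in that minimum the molecules form one complex.

How high does the barrier lie? The computation returns a barrier that comes to 8.7 kcal/mol. The blind forecast of 3.0 kcal/mol for the barrier turned out 5.7 kcal/mol too low. The start is one located arrangement of the partners, in one conformer, which need not be the lowest.

Compare the two sides and you meet a reaction energy of 3.5 kcal/mol from one end of the path to the other, with the products together as one complex. At this level, from complex to complex, the step is uphill, so the guess that it would be strongly downhill did not hold.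

Next, the geometry. Take N11-H11, the bond that breaks on the pyridone. You read N11-H11 measuring 1.04 Å at the reactant end and N11-H11 measuring 1.56 Å at the saddle point. The guess of 1.25 Å for N11-H11 was 0.31 Å too short.

Where does H11 stand with O6? The optimised structures have O6-H11 at 1.04 Å at the saddle point and O6-H11 measuring 1.00 Å at the product end.

How far have these bonds changed? GFN2-xTB gave the Wiberg bond orders. For the two bonds of H11 you find O6-H11 with a bond order of 0.68 at the saddle and N11-H11 with a bond order of 0.17. The two carbon-oxygen bonds on either side come out as C7-O6 with a bond order of 1.07 and O1-C4 with a bond order of 1.30.

Now the second proton, H9, and N9-H9, the bond that breaks on the substrate. Here you find N9-H9 measuring 1.04 Å at the path's start and N9-H9 measuring 1.21 Å at the saddle point. N11-H11 in the transition structure, 1.56 Å, is longer than N9-H9, 1.21 Å. The bond orders of this proton are N9-H9 with a bond order of 0.53 at the saddle point and H9-O1 with a bond order of 0.35.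

One bond remains, H9-O1, which forms on the pyridone's oxygen. O6-H11 in the transition structure, 1.04 Å, is shorter than H9-O1, 1.31 Å. In the optimised structures you read H9-O1 measuring 1.00 Å in the path's last minimum and H9-O1 measuring 1.31 Å at the saddle. The guess of 1.50 Å for H9-O1 ended up 0.19 Å too long. The potential aims to copy ωB97M-V/def2-TZVPD. To agree with DFT on steps of this kind, the energy of the saddle point was lowered by three tenths of a kcal/mol. Zero-point energy is missing from the electronic energies, and a hydrogen moves in this step.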